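Let us start with what we have on the board: `C[S@:7](=[O:3])[S:6][CH2:1]c1cccc(C#N)c1>>C[S:7][OH:3].N#Cc1cccc([CH:1]=[S:6])c1`. C1 carries H1, S6 and a benzene ring with a cyano group in the meta position. S7 carries a methyl group and O3, and it is bonded to S6. The drawing asks H1 to move from C1 to O3: H1-O3 forms, while H1-C1 and S6-S7 break. C1-S6 rises to a double bond, and S7-O3 drops to a single bond. At the transition state the reacting atoms form a ring of five atoms: H1, C1, S6, S7 and O3. As drawn, from left to right, this step is a syn elimination of a thiosulfinate over five centres, giving a thiocarbonyl compound and a sulfenic acid.

What should this cost us? The forecaster reasoned that the hydrogen transfer in that ring would not be linear. It thought that a weak S6-S7 bond should lower the cost. It argued that conjugation of the developing carbon-sulfur double bond with the benzene ring should ease the loss of H1. It reasoned that the cyano group should make H1 slightly more acidic. For the overall energy, the forecaster reasoned that losing a strong carbon-hydrogen bond and a weak sulfur-sulfur bond should outweigh gaining an oxygen-hydrogen bond and a weak carbon-sulfur pi component. It expected the step to be clearly endothermic.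

Before we write down an energy, we fix our convention: barriers are counted from the reactant at its lowest located minimum; unless something else is named they are given in electronic energy, in the gas phase, at ωB97M-V/def2-TZVP//B3LYP-D3(BJ)/def2-SVP. The climb to the saddle point comes out as a barrier in electronic energy above the reactant at its lowest located minimum at ωB97M-V/def2-TZVP//B3LYP-D3(BJ)/def2-SVP in the gas phase that comes to 25.0 kcal/mol. The blind forecast of 28.0 kcal/mol for the barrier in electronic energy above the reactant at its lowest located minimum at ωB97M-V/def2-TZVP//B3LYP-D3(BJ)/def2-SVP in the gas phase lies 3.0 kcal/mol over the calculated value.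

Now we change the kind of energy, one kind at a time. Zero-point energy brings us to a barrier in electronic energy with zero-point energy above the reactant at its lowest located minimum at ωB97M-V/def2-TZVP//B3LYP-D3(BJ)/def2-SVP in the gas phase that comes to 21.3 kcal/mol. Enthalpy gives a barrier in enthalpy above the reactant at its lowest located minimum at ωB97M-V/def2-TZVP//B3LYP-D3(BJ)/def2-SVP in the gas phase that comes to 21.2 kcal/mol. Free energy gives us a barrier in free energy (harmonic, 1 atm) above the reactant at its lowest located minimum at ωB97M-V/def2-TZVP//B3LYP-D3(BJ)/def2-SVP in the gas phase that comes to 21.2 kcal/mol. The treatment of low modes after Grimme places each vibration's entropy between that of a harmonic oscillator and that of a free rotor, closer to the rotor the softer the vibration, while zero-point energy and enthalpy stay harmonic. With those low modes we arrive at a barrier in free energy (low modes after Grimme, 1 M) above the reactant at its lowest located minimum at ωB97M-V/def2-TZVP//B3LYP-D3(BJ)/def2-SVP in the gas phase that comes to 21.3 kcal/mol.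

Next we keep the structures and change the level. On the geometries optimised at B3LYP-D3(BJ)/def2-SVP, the saddle point's and those of the minima on both sides, the barrier in electronic energy above the reactant at its lowest located minimum in the gas phase comes to 15.0 kcal/mol at B3LYP-D3(BJ)/def2-SVP, 19.7 kcal/mol at B3LYP-D3(BJ)/6-31G(d), 19.0 kcal/mol at M06-2X/6-311+G(d,p), 25.5 kcal/mol at ωB97X-D/def2-TZVP and 25.0 kcal/mol at ωB97M-V/def2-TZVP.

Two media remain. Going from the gas phase to the SMD (solvation model based on density) continuum model of acetonitrile at B3LYP-D3(BJ)/def2-SVP, in electronic energy, moves the barrier, counted from the reactant at its lowest located minimum, by 0.1 kcal/mol, which counts as about the same. Going from the gas phase to the SMD (solvation model based on density) continuum model of toluene at B3LYP-D3(BJ)/def2-SVP, in electronic energy, moves the barrier, counted from the reactant at its lowest located minimum, by 0.4 kcal/mol, which counts as about the same.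

Where does the step lead us? We start with a reaction energy of 4.2 kcal/mol in electronic energy between the minima at the two ends of the path at B3LYP-D3(BJ)/def2-SVP in the gas phase. We then write a reaction energy of 15.3 kcal/mol in electronic energy between the minima at the two ends of the path at ωB97M-V/def2-TZVP//B3LYP-D3(BJ)/def2-SVP in the gas phase. We finish with a reaction energy of 19.6 kcal/mol in electronic energy between the separate, relaxed molecules of the two sides at ωB97M-V/def2-TZVP//B3LYP-D3(BJ)/def2-SVP in the gas phase. The blind forecast of 14.0 kcal/mol for the reaction energy in electronic energy between the separate, relaxed molecules of the two sides at ωB97M-V/def2-TZVP//B3LYP-D3(BJ)/def2-SVP in the gas phase lies 5.6 kcal/mol under the calculated value.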